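`C/C(C(F)F)=[C:4]1/[CH2:9][C:6](=O)[O:5]1`

The bonds to settle are C9-C6 and O5-C4, which break, and C9-C4 and C6-O5, which each rise to a double bond: `C/C(C(F)F)=[C:4]1/[CH2:9][C:6](=O)[O:5]1>>CC(C(F)F)=[C:4]=[CH2:9].O=[C:6]=[O:5]`. As drawn, from left to right, this step is a loss of carbon dioxide from a 4-alkylidene beta-lactone to an allene. The starting molecule is a four-membered cyclic ester with a carbon-carbon double bond leaving the ring. Its ring atoms are C4, C9, C6 and O5. O5 is the ring oxygen, C6 is the carbonyl carbon with its second oxygen outside the ring, and C9 is a methylene carbon with two hydrogens. C4 carries the double bond to the outer alkene carbon, which bears a methyl group and a difluoromethyl group. The product side has two separate molecules. One is the allene, a chain of three carbons joined by two double bonds, with C4 at its centre and C9 as its methylene end. The other is carbon dioxide, with C6 at its centre and O5 as one of its two oxygens. The two bonds that break lie opposite each other in the ring, so the other two ring edges stand in different molecules: C9-C4 in the allene, C6-O5 in carbon dioxide. No new bond joins a pair of atoms that were not already bonded. In this class one molecule becomes two; energies, geometries and harmonic frequencies alike come from B3LYP-D3(BJ)/def2-SVP, gas phase; the two reaction energies told here are taken between the separate, relaxed molecules of the two sides, as the product side's energy less the reactant side's. The correction of this step is -3.0 kcal/mol: its reaction energy is 1.1 kcal/mol in electronic energy and -1.9 kcal/mol with zero-point energy. Every vibration keeps some energy even at absolute zero, its zero-point energy; two molecules made from one have fewer vibrations together than the one had. Across all classes, over 8,144 computed steps in which one molecule becomes two (none larger than 24 non-hydrogen atoms), around a median of -3.8 kcal/mol, four in five of the corrections lie from -5.0 kcal/mol to -2.4 kcal/mol; without a class to go by, the estimate is the electronic reaction energy less 3.8 kcal/mol, give or take 1.4 kcal/mol. In this one class 60 steps are counted: median correction -3.1 kcal/mol, four fifths of them between -3.3 kcal/mol and -2.9 kcal/mol; this step lies inside that range. For a further step of the class: take 3.1 kcal/mol off its electronic reaction energy to obtain the one with zero-point energy; margin 0.2 kcal/mol, as far as that range reaches from the median; it is the correction's spread that the margin measures: how accurate the reaction energy is at this level is another matter. The coarser rule, worked on this step, gives -2.7 kcal/mol where the calculation has -1.9 kcal/mol: 0.8 kcal/mol apart, inside the coarser rule's margin of 1.4 kcal/mol. The class's rule on this step: 1.1 kcal/mol less 3.1 kcal/mol gives -2.0 kcal/mol, 0.1 kcal/mol from the computed -1.9 kcal/mol, inside the class's margin of 0.2 kcal/mol; here the class's rule comes nearer.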